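`C[NH:2][CH2:4][OH:5].N=[C:9]=[NH:1]`

Notes on this step, for later. C9-H4 and N1-H5 have to form, and C4-H4 and O5-H5 have to break. The reactants are `C[NH:2][CH2:4][OH:5]` and `N=[C:9]=[NH:1]`. In the drawn structures, C4 carries N2, O5, H4 and a second hydrogen, and O5 carries H5. C9 is double-bonded to N1 and to another nitrogen. So H4 travels from C4 to C9, and H5 travels from O5 to N1, both in the same step. C4-O5 rises to a double bond, and N1-C9 drops to a single bond. The products as drawn are `C[NH:2][CH:4]=[O:5]` and `[H]/N=C\N`, and the second hydrogen on C4 stays where it is. At the saddle point, the calculation has six of the seven named atoms in a ring, and a bond that changes lies outside it.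

The saddle point and the minima on both sides were optimised at B3LYP-D3(BJ)/def2-SVP in the gas phase. Every other level here is a single point on those geometries. Open questions for me: how high is the barrier at each of these levels, and what is the reaction energy at each? And how far, and in which direction, does each single point stand from the geometry's own level?

The level is B3LYP-D3(BJ)/def2-SVP in the gas phase and the energies are given in electronic energy, unless something else is named; a barrier is counted from the separated molecules. Barrier first. For the saddle point as optimised, the calculation has a barrier of 24.3 kcal/mol in electronic energy above the separated molecules at B3LYP-D3(BJ)/def2-SVP in the gas phase. Keeping those structures, a single point yields a barrier of 28.3 kcal/mol in electronic energy above the separated molecules at B3LYP/def2-SVP//B3LYP-D3(BJ)/def2-SVP in the gas phase. Next comes a barrier of 34.4 kcal/mol in electronic energy above the separated molecules at M06-2X/def2-TZVP//B3LYP-D3(BJ)/def2-SVP in the gas phase. The remaining single point yields a barrier of 34.9 kcal/mol in electronic energy above the separated molecules at ωB97M-V/def2-TZVP//B3LYP-D3(BJ)/def2-SVP in the gas phase.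

Now the step as a whole, from the two reactants to the two products. Its starting entry is a reaction energy of -25.7 kcal/mol in electronic energy between the separate, relaxed molecules of the two sides at B3LYP-D3(BJ)/def2-SVP in the gas phase. The single points, in the same order, begin with a reaction energy of -25.8 kcal/mol in electronic energy between the separate, relaxed molecules of the two sides at B3LYP/def2-SVP//B3LYP-D3(BJ)/def2-SVP in the gas phase. Then comes a reaction energy of -20.9 kcal/mol in electronic energy between the separate, relaxed molecules of the two sides at M06-2X/def2-TZVP//B3LYP-D3(BJ)/def2-SVP in the gas phase. The list closes with a reaction energy of -22.7 kcal/mol in electronic energy between the separate, relaxed molecules of the two sides at ωB97M-V/def2-TZVP//B3LYP-D3(BJ)/def2-SVP in the gas phase.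

Back to the barrier, for the direct differences, level by level and in the same order as before. In electronic energy in the gas phase, the change from B3LYP-D3(BJ)/def2-SVP to B3LYP/def2-SVP//B3LYP-D3(BJ)/def2-SVP raises the barrier, counted from the separated molecules, by 4.1 kcal/mol. Next, in electronic energy in the gas phase, the change from B3LYP-D3(BJ)/def2-SVP to M06-2X/def2-TZVP//B3LYP-D3(BJ)/def2-SVP raises the barrier, counted from the separated molecules, by 10.2 kcal/mol. And for the remaining single point, in electronic energy in the gas phase, the change from B3LYP-D3(BJ)/def2-SVP to ωB97M-V/def2-TZVP//B3LYP-D3(BJ)/def2-SVP raises the barrier, counted from the separated molecules, by 10.6 kcal/mol.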